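Which bonds have to be made and broken is read off the labels of `Clc1cccc(/[CH:1]=[CH:6]/[CH:7]=[CH:2]\[CH:8]=[CH2:9])c1>>Clc1cccc([C@H:1]2[CH2:9][CH:8]=[CH:2][CH:7]=[CH:6]2)c1`. The step drawn here, read from left to right, is a 6 pi electrocyclic ring closure. One bond has to be made, C9-C1, between the two ends of the carbon chain, and the five other changes are changes of bond order along that chain; as drawn, no bond is broken outright. The reactant is an open chain of six carbon atoms, running C1, C6, C7, C2, C8, C9, with double bonds C6-C1, C2-C7 and C9-C8 and with single bonds C7-C6 and C8-C2 between them. C1 carries a phenyl ring with a chlorine atom meta to the chain. That aryl ring is the one substituent on the chain: C6, C7, C2 and C8 each bear one hydrogen, and C9 is a terminal methylene. The double bond C6-C1 is drawn trans, with the aryl ring and C7 on opposite sides. The double bond C2-C7 is drawn cis, with C6 and C8 on the same side. In the step, C9-C1 forms and closes the ring. C6-C1 drops to a single bond, C2-C7 drops to a single bond, and C9-C8 drops to a single bond. C7-C6 rises to a double bond, and C8-C2 rises to a double bond. The product is a six-membered carbocycle, a cyclohexadiene, in which C1 is a saturated stereocentre bearing the aryl ring and one hydrogen, and C9 is a ring methylene. Counted from the reactant at its lowest located minimum: electronic energies, gas phase, geometries from B3LYP-D3(BJ)/def2-SVP throughout. From B3LYP/def2-SVP to B3LYP-D3(BJ)/def2-SVP this step's barrier goes from 31.3 kcal/mol to 28.1 kcal/mol: by -3.2 kcal/mol. In its class, 171 steps computed alike, the same change comes to -1.5 kcal/mol in the median and to between -3.3 kcal/mol and -1.0 kcal/mol in eight of ten: this step lies inside that span. Add the class's median to a barrier at B3LYP/def2-SVP: in eight of ten or more of these steps the sum lay within 1.8 kcal/mol of the barrier at B3LYP-D3(BJ)/def2-SVP; on a next step of the class allow for as much. This step's own sum, 29.8 kcal/mol, misses its barrier at B3LYP-D3(BJ)/def2-SVP by 1.7 kcal/mol: within the allowance.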